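Look at the bonds to be made and broken in this reaction: `C/[N:1]=[CH:2]/[CH:8]=[CH:4]\[O:9][C:6](=O)c1cc(F)cc(F)c1>>C[N:1](/[CH:2]=[CH:8]\[CH:4]=[O:9])[C:6](=O)c1cc(F)cc(F)c1`. As drawn, from left to right, this step is a 1,5-shift of an acyl group from oxygen to nitrogen. N1-C6 has to form and O9-C6 has to break, and four further bonds change their order. What is the reactant? You have one open chain, N1, C2, C8, C4, O9, with the acyl carbon C6 on its oxygen end. N1 carries a methyl group and a double bond to C2, which makes this end of the chain an imine; as drawn, the methyl group and C8 lie on opposite sides of that double bond. C2, C8 and C4 each carry one hydrogen. C8 and C4 share a carbon-carbon double bond, and as drawn C2 and O9 lie on the same side of it. The oxygen end is an enol ester: O9 joins C4 to C6. What sits on C6? It is a carbonyl carbon with its own unlabelled oxygen and a phenyl ring bearing two fluorine atoms, both meta to the ring carbon attached to C6. Neither that oxygen nor that ring has a bond on the list of changes. And the four bonds of changing order? N1-C2 drops to a single bond, C2-C8 rises to a double bond, C8-C4 drops to a single bond, and C4-O9 rises to a double bond. What is new in the product, `C[N:1](/[CH:2]=[CH:8]\[CH:4]=[O:9])[C:6](=O)c1cc(F)cc(F)c1`? N1 is now an amide nitrogen bearing the methyl group, C2 and C6, and C4 is an aldehyde carbon with O9 as its oxygen. The new double bond between C2 and C8 has N1 and C4 on the same side as drawn. Both barriers are electronic energies in the gas phase, counted from the reactant at its lowest located minimum, on geometries from B3LYP-D3(BJ)/def2-SVP. This step's barrier is 11.7 kcal/mol at B3LYP-D3(BJ)/def2-SVP and 13.1 kcal/mol at ωB97M-V/def2-TZVP: it moves by +1.4 kcal/mol. The 96 steps of its class computed alike show +2.3 kcal/mol in the median for that change, eight of ten between +1.2 kcal/mol and +3.1 kcal/mol: this step lies inside that span. Add the class's median to a barrier at B3LYP-D3(BJ)/def2-SVP: in eight of ten or more of these steps the sum lay within 1.1 kcal/mol of the barrier at ωB97M-V/def2-TZVP; on a next step of the class allow for as much. This step's own sum, 14.0 kcal/mol, misses its barrier at ωB97M-V/def2-TZVP by 0.9 kcal/mol: within the allowance; with nothing added the two barriers lie 1.4 kcal/mol apart; this step is one of the 96 steps counted.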